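Look at which groups flank the reacting atoms in `C[C:2]1=[CH:7][CH2:8][CH:5]=[C:6](c2ccc(Cl)cc2)[CH2:3]1>>C[c:2]1[cH:7][cH:8][cH:5][c:6](-c2ccc(Cl)cc2)[cH:3]1.[H][H]`. C3 carries H3 and sits between C2, which bears the methyl group, and C6, which bears the chlorophenyl group. Across the ring, C8 carries H8 and sits between C7 and C5, each with one hydrogen of its own. The H8-C8 and C3-H3 bonds break, and the H8-H3 bond forms.

As drawn, from left to right, this step is a loss of dihydrogen from a cyclohexa-1,4-diene to an arene.

What would you expect from the structures alone? The forecaster reasoned that H8 and H3 would leave together in one cyclic move, with no radical intermediate. It reasoned that the methyl and chlorophenyl groups would be peripheral, since both sat on alkene carbons. The forecaster expected a demanding step, because two carbon-hydrogen bonds that it mistook for strong ones (both are doubly allylic, and so weak for their kind) would have to break for only one new bond and the gain of the arene ring. Conjugation of the aryl group was thought to ease the barrier slightly. For the balance of the step, the forecaster reasoned that forming the arene would roughly offset the cost of the bond exchange. It concluded that the step would run mildly downhill, with the conjugation between the two rings adding a little.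

So how high is the climb? Unless something else is named, an energy here is an electronic energy at ωB97M-V/def2-TZVP on geometries from B3LYP-D3(BJ)/def2-SVP in the gas phase, and a barrier is counted from the reactant at its lowest located minimum. Here you meet a barrier in electronic energy above the reactant at its lowest located minimum at ωB97M-V/def2-TZVP//B3LYP-D3(BJ)/def2-SVP in the gas phase that comes to 49.9 kcal/mol. The blind forecast of 44.0 kcal/mol for the barrier in electronic energy above the reactant at its lowest located minimum at ωB97M-V/def2-TZVP//B3LYP-D3(BJ)/def2-SVP in the gas phase lies 5.9 kcal/mol under the calculated value.

Now change the kind of energy. Next comes a barrier in electronic energy with zero-point energy above the reactant at its lowest located minimum at ωB97M-V/def2-TZVP//B3LYP-D3(BJ)/def2-SVP in the gas phase that comes to 45.3 kcal/mol. Enthalpy brings a barrier in enthalpy above the reactant at its lowest located minimum at ωB97M-V/def2-TZVP//B3LYP-D3(BJ)/def2-SVP in the gas phase that comes to 44.8 kcal/mol. Free energy brings a barrier in free energy (harmonic, 1 atm) above the reactant at its lowest located minimum at ωB97M-V/def2-TZVP//B3LYP-D3(BJ)/def2-SVP in the gas phase that comes to 45.8 kcal/mol.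

What about soft vibrations? Grimme's treatment gives each vibration an entropy between that of a harmonic oscillator and that of a free rotor, the softer the vibration the closer to the rotor, while zero-point energy and enthalpy stay harmonic. With it you get a barrier in free energy (low modes after Grimme, 1 atm) above the reactant at its lowest located minimum at ωB97M-V/def2-TZVP//B3LYP-D3(BJ)/def2-SVP in the gas phase that comes to 45.7 kcal/mol.

And the standard state? The harmonic treatment yields a barrier in free energy (harmonic, 1 M) above the reactant at its lowest located minimum at ωB97M-V/def2-TZVP//B3LYP-D3(BJ)/def2-SVP in the gas phase that comes to 45.8 kcal/mol. Grimme's treatment yields a barrier in free energy (low modes after Grimme, 1 M) above the reactant at its lowest located minimum at ωB97M-V/def2-TZVP//B3LYP-D3(BJ)/def2-SVP in the gas phase that comes to 45.7 kcal/mol.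

Now hold the geometries fixed and change the method: the barrier in electronic energy above the reactant at its lowest located minimum in the gas phase, always with the saddle point and the minima on both sides as optimised at B3LYP-D3(BJ)/def2-SVP, comes to 46.2 kcal/mol at B3LYP-D3(BJ)/def2-SVP, 46.6 kcal/mol at B3LYP-D3(BJ)/def2-TZVP, 46.4 kcal/mol at PBE0-D3(BJ)/def2-SVP, 51.5 kcal/mol at ωB97X-D/6-311+G(d,p) and 49.9 kcal/mol at ωB97M-V/def2-TZVP. How far does each one move from the level that made the geometries? Start with the basis set: set against B3LYP-D3(BJ)/def2-SVP, B3LYP-D3(BJ)/def2-TZVP//B3LYP-D3(BJ)/def2-SVP moves the barrier, counted from the reactant at its lowest located minimum, by 0.4 kcal/mol, which counts as about the same, both in electronic energy in the gas phase. Then a different functional: set against B3LYP-D3(BJ)/def2-SVP, PBE0-D3(BJ)/def2-SVP//B3LYP-D3(BJ)/def2-SVP moves the barrier, counted from the reactant at its lowest located minimum, by 0.2 kcal/mol, which counts as about the same, both in electronic energy in the gas phase. And a different functional with a different basis set: set against B3LYP-D3(BJ)/def2-SVP, ωB97X-D/6-311+G(d,p)//B3LYP-D3(BJ)/def2-SVP raises the barrier, counted from the reactant at its lowest located minimum, by 5.2 kcal/mol, both in electronic energy in the gas phase.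

Where does the step lead? The path ends with a -1.7 kcal/mol reaction energy in electronic energy between the minima at the two ends of the path at B3LYP-D3(BJ)/def2-SVP in the gas phase. The same path shows a 0.6 kcal/mol reaction energy in electronic energy between the minima at the two ends of the path at ωB97M-V/def2-TZVP//B3LYP-D3(BJ)/def2-SVP in the gas phase. The calculation finds a 2.0 kcal/mol reaction energy in electronic energy between the separate, relaxed molecules of the two sides at ωB97M-V/def2-TZVP//B3LYP-D3(BJ)/def2-SVP in the gas phase. The blind forecast of -3.0 kcal/mol for the reaction energy in electronic energy between the separate, relaxed molecules of the two sides at ωB97M-V/def2-TZVP//B3LYP-D3(BJ)/def2-SVP in the gas phase lies 5.0 kcal/mol under the calculated value.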